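In the nitrile oxide `C[C:2]#[N+:8][O-:9]` the carbon C2 bears a methyl group and is joined through N8 to the terminal oxygen O9, which carries the formal negative charge. In the alkene partner `CN(C)/[CH:7]=[CH:5]/C=O` the carbon C7 bears a dimethylamino group and the carbon C5 bears an aldehyde group. The product `CN(C)[C@@H:7]1[O:9][N:8]=[C:2](C)[C@H:5]1C=O` contains a five-membered ring. Two bonds form: C2-C5 is a new bond and O9-C7 is a new bond. The C5-C7 link drops to a single bond, and the C2-N8 link drops to a double bond.

From the structures the forecaster reasoned that the amino group pushes electron density through the double bond toward the aldehyde. C5 should then be the nucleophilic end of the alkene, and C7 should carry partial positive character. The forecaster judged C2 to be the electrophilic end of the dipole and O9 to be its nucleophilic end. The polarities of both partners would thus suit the given regiochemistry, and the forecaster expected this to bring the barrier below that of an unactivated alkene. The s-trans arrangement was expected to keep the aldehyde oxygen away from O9. For the reaction energy the forecaster reasoned that two pi bonds are traded for two sigma bonds, which should release much energy. It reasoned that the loss of conjugation in the alkene partner would take back some of that.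

Now a convention is needed: energies are given in electronic energy at ωB97M-V/def2-TZVP//B3LYP-D3(BJ)/def2-SVP in the gas phase, unless something else is named, and a barrier is counted from the separated molecules. For the saddle point, with its ring of five reacting atoms and with the aldehyde carbonyl group turned s-trans to the reacting double bond, the calculation finds a barrier in electronic energy above the separated molecules at ωB97M-V/def2-TZVP//B3LYP-D3(BJ)/def2-SVP in the gas phase that comes to 8.7 kcal/mol. The blind forecast of 11.0 kcal/mol for the barrier in electronic energy above the separated molecules at ωB97M-V/def2-TZVP//B3LYP-D3(BJ)/def2-SVP in the gas phase lies 2.3 kcal/mol over the calculated value. The ring closure comes with a -39.1 kcal/mol reaction energy in electronic energy between the separate, relaxed molecules of the two sides at ωB97M-V/def2-TZVP//B3LYP-D3(BJ)/def2-SVP in the gas phase. On this second quantity, the blind forecast of -42.0 kcal/mol for the reaction energy in electronic energy between the separate, relaxed molecules of the two sides at ωB97M-V/def2-TZVP//B3LYP-D3(BJ)/def2-SVP in the gas phase lies 2.9 kcal/mol under the calculated value.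

The same saddle point can be quoted in other kinds of energy. Adding the vibrational ground state yields a barrier in electronic energy with zero-point energy above the separated molecules at ωB97M-V/def2-TZVP//B3LYP-D3(BJ)/def2-SVP in the gas phase that comes to 9.5 kcal/mol. Thermal terms then give a barrier in enthalpy above the separated molecules at ωB97M-V/def2-TZVP//B3LYP-D3(BJ)/def2-SVP in the gas phase that comes to 8.8 kcal/mol. With the entropy included the result is a barrier in free energy (harmonic, 1 atm) above the separated molecules at ωB97M-V/def2-TZVP//B3LYP-D3(BJ)/def2-SVP in the gas phase that comes to 21.8 kcal/mol. In the treatment of low modes after Grimme, the entropy of each vibration lies between that of a harmonic oscillator and that of a free rotor, closer to the rotor the softer the vibration, while zero-point energy and enthalpy stay harmonic. This treatment leads to a barrier in free energy (low modes after Grimme, 1 atm) above the separated molecules at ωB97M-V/def2-TZVP//B3LYP-D3(BJ)/def2-SVP in the gas phase that comes to 22.1 kcal/mol. Changing the standard state as well leaves a barrier in free energy (low modes after Grimme, 1 M) above the separated molecules at ωB97M-V/def2-TZVP//B3LYP-D3(BJ)/def2-SVP in the gas phase that comes to 20.2 kcal/mol.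

The level of theory is the next setting: on the geometries optimised at B3LYP-D3(BJ)/def2-SVP, the saddle point's and those of the minima on both sides, the barrier in electronic energy above the separated molecules in the gas phase comes to 5.7 kcal/mol at B3LYP-D3(BJ)/def2-SVP, 11.7 kcal/mol at B3LYP/6-31G(d), 7.5 kcal/mol at B3LYP-D3(BJ)/def2-TZVP, 9.0 kcal/mol at M06-2X/6-311+G(d,p) and 8.7 kcal/mol at ωB97M-V/def2-TZVP. Measured against the geometry's own level, going from B3LYP-D3(BJ)/def2-SVP to B3LYP/6-31G(d)//B3LYP-D3(BJ)/def2-SVP, in electronic energy in the gas phase, raises the barrier, counted from the separated molecules, by 6.0 kcal/mol. The medium comes at the end. For toluene, going from the gas phase to the SMD (solvation model based on density) continuum model of toluene at B3LYP-D3(BJ)/def2-SVP, in electronic energy, raises the barrier, counted from the separated molecules, by 3.1 kcal/mol. For acetonitrile, going from the gas phase to the SMD (solvation model based on density) continuum model of acetonitrile at B3LYP-D3(BJ)/def2-SVP, in electronic energy, raises the barrier, counted from the separated molecules, by 3.8 kcal/mol.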